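The nitrile imine `C[N-:7][N+:3]#[C:6]C(F)(F)F` has a methyl group on N7 and a trifluoromethyl group on C6, with N3 between them, drawn with a positive charge beside the negative charge on N7. The alkene `O=[N+]([O-])[CH:9]=[CH2:2]` has a nitro group on C9, and its other carbon, C2, is a bare methylene end. The product is `C[N:7]1[N:3]=[C:6](C(F)(F)F)[CH2:2][C@@H:9]1[N+](=O)[O-]`. As drawn, from left to right, this step is a 1,3-dipolar cycloaddition of a nitrile imine to an alkene.

Reading across the drawing, two new bonds join the molecules: C6-C2 forms between the carbon bearing the trifluoromethyl group and the methylene end, and N7-C9 forms between the nitrogen bearing the methyl group and the carbon bearing the nitro group. No bond is lost outright. C6-N3 drops from a triple to a double bond, and C2-C9 drops to a single bond. The two molecules are now one, with a ring of five atoms: two neighbouring nitrogens, N7 and N3, and three carbons, C6, C2 and C9. The formal charges on N7 and N3 are gone from the drawing. C9 now carries a hydrogen, the nitro group, N7 and C2, and the drawing gives it one defined configuration.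

The comparison is of electronic energies in the gas phase; the geometries come from B3LYP-D3(BJ)/def2-SVP and stay the same at both levels; reaction energies are differences between the separate, relaxed molecules of the two sides. This step's reaction energy reads -72.3 kcal/mol at M06-2X/def2-TZVP and -75.4 kcal/mol at ωB97M-V/def2-TZVP; the shift is -3.1 kcal/mol. Among the 323 steps counted for this class, the median shift is -3.4 kcal/mol and eight of ten fall between -4.1 kcal/mol and -2.9 kcal/mol; this step, one of those counted, lies inside that span. For a further step of this class, the estimate of the reaction energy at ωB97M-V/def2-TZVP is the value at M06-2X/def2-TZVP less 3.4 kcal/mol, give or take 0.7 kcal/mol (how far the span above reaches from its median); what the margin covers is the shift's spread among the counted steps, not the error of either level. On this step: -72.3 kcal/mol less 3.4 kcal/mol gives -75.7 kcal/mol, against -75.4 kcal/mol at ωB97M-V/def2-TZVP, 0.3 kcal/mol away, inside the margin.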